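Bonds to make in `C/[N:5]=[N+:4](\C)[N-:3]C1CC1.C[C:2]#[CH:9]>>C[N:5]1[N:4](C)[N:3](C2CC2)[CH:9]=[C:2]1C`: N5-C2 and N3-C9. Nothing is drawn as breaking. N5-N4 drops to a single bond, and C2-C9 goes from triple on the left to double on the right. N3, N4, N5, C9 and C2 end up in a ring of five atoms, with N3 carrying the cyclopropyl group, N4 and N5 a methyl group each, and C2 the methyl group of the alkyne, while C9 keeps its hydrogen. The formal charges on N3 and N4 are gone on the right. As drawn, from left to right, this step is a 1,3-dipolar cycloaddition of an azimine to an alkyne.

Open questions for later me: how high is the climb to the saddle point, and which number do I even mean by that? What happens to it as I walk from bare electronic energy through the other kinds of energy? What do other levels do on the very same geometries, and what does a continuum solvent do? And where does the step end up?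

Convention for these notes: energies are given in electronic energy at ωB97M-V/def2-TZVP//B3LYP-D3(BJ)/def2-SVP in the gas phase, unless something else is named, and a barrier is counted from the separated molecules. The bare number is a barrier of 12.9 kcal/mol in electronic energy above the separated molecules at ωB97M-V/def2-TZVP//B3LYP-D3(BJ)/def2-SVP in the gas phase. The next rung of the ladder is a barrier of 14.5 kcal/mol in electronic energy with zero-point energy above the separated molecules at ωB97M-V/def2-TZVP//B3LYP-D3(BJ)/def2-SVP in the gas phase. The enthalpy of activation is the heat content of the saddle point minus that of the separated molecules, with the vibrational and thermal terms and the pressure-volume term included. Here the calculation has a barrier of 13.6 kcal/mol in enthalpy above the separated molecules at ωB97M-V/def2-TZVP//B3LYP-D3(BJ)/def2-SVP in the gas phase. Then comes a barrier of 26.7 kcal/mol in free energy (harmonic, 1 atm) above the separated molecules at ωB97M-V/def2-TZVP//B3LYP-D3(BJ)/def2-SVP in the gas phase. Switching the treatment of the low modes leaves me with a barrier of 26.6 kcal/mol in free energy (low modes after Grimme, 1 atm) above the separated molecules at ωB97M-V/def2-TZVP//B3LYP-D3(BJ)/def2-SVP in the gas phase. The standard state is the final switch, and it gives a barrier of 24.8 kcal/mol in free energy (harmonic, 1 M) above the separated molecules at ωB97M-V/def2-TZVP//B3LYP-D3(BJ)/def2-SVP in the gas phase. With the low modes switched as well, I note a barrier of 24.7 kcal/mol in free energy (low modes after Grimme, 1 M) above the separated molecules at ωB97M-V/def2-TZVP//B3LYP-D3(BJ)/def2-SVP in the gas phase.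

Now the geometries stay put and only the method for the energy changes: the barrier in electronic energy above the separated molecules in the gas phase, always with the saddle point and the minima on both sides as optimised at B3LYP-D3(BJ)/def2-SVP, comes to 8.0 kcal/mol at B3LYP-D3(BJ)/def2-SVP, 6.8 kcal/mol at PBE0-D3(BJ)/def2-SVP, 10.6 kcal/mol at ωB97X-D/def2-SVP and 12.9 kcal/mol at ωB97M-V/def2-TZVP. Against the geometry's own level, in electronic energy in the gas phase, the change from B3LYP-D3(BJ)/def2-SVP to PBE0-D3(BJ)/def2-SVP//B3LYP-D3(BJ)/def2-SVP lowers the barrier, counted from the separated molecules, by 1.2 kcal/mol. On the same footing, in electronic energy in the gas phase, the change from B3LYP-D3(BJ)/def2-SVP to ωB97X-D/def2-SVP//B3LYP-D3(BJ)/def2-SVP raises the barrier, counted from the separated molecules, by 2.6 kcal/mol.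

Continuum solvent comes at the end of the list, with two models for each of two solvents. Going from the gas phase to a conductor-like polarizable continuum model of acetonitrile at B3LYP-D3(BJ)/def2-SVP, in electronic energy, raises the barrier, counted from the separated molecules, by 4.2 kcal/mol. With the second model of that solvent, going from the gas phase to the SMD (solvation model based on density) continuum model of acetonitrile at B3LYP-D3(BJ)/def2-SVP, in electronic energy, raises the barrier, counted from the separated molecules, by 3.5 kcal/mol. For the other solvent, going from the gas phase to a conductor-like polarizable continuum model of toluene at B3LYP-D3(BJ)/def2-SVP, in electronic energy, raises the barrier, counted from the separated molecules, by 2.3 kcal/mol. Its second model is the final entry: going from the gas phase to the SMD (solvation model based on density) continuum model of toluene at B3LYP-D3(BJ)/def2-SVP, in electronic energy, raises the barrier, counted from the separated molecules, by 1.4 kcal/mol.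

So where does the step lead? The step has a reaction energy of -44.4 kcal/mol in electronic energy between the minima at the two ends of the path at B3LYP-D3(BJ)/def2-SVP in the gas phase. The step shows a reaction energy of -46.9 kcal/mol in electronic energy between the minima at the two ends of the path at ωB97M-V/def2-TZVP//B3LYP-D3(BJ)/def2-SVP in the gas phase.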